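`C[C:2]1=[CH:7][C@@H:9](C)[S:4](=O)(=O)[CH2:8]1`

C9 carries a methyl group and one hydrogen, and it is bonded to S4, which holds two oxo oxygens. C8 is a methylene carbon, also bonded to S4. C2 carries a methyl group, and its neighbour C7 carries one hydrogen. All of these atoms belong to one ring in `C[C:2]1=[CH:7][C@@H:9](C)[S:4](=O)(=O)[CH2:8]1`.

How large is that ring, and how is it built? Five atoms make it up, running C2, C7, C9, S4, C8 and back to C2. Sulfur is the only atom in the ring that is not carbon. The ring double bond joins C2 to C7, and the two carbons on sulfur, C8 and C9, are each bonded to one end of that double bond: C8 to C2, C9 to C7. C9 is the one stereocentre of the molecule as drawn.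

What becomes of this ring? The reaction as drawn is `C[C:2]1=[CH:7][C@@H:9](C)[S:4](=O)(=O)[CH2:8]1>>C[C:2](/[CH:7]=[CH:9]/C)=[CH2:8].O=[S:4]=O`.

The step drawn here, read from left to right, is a cheletropic loss of sulfur dioxide from a 3-sulfolene to a diene.

Which bonds change? Two bonds break, C9-S4 and C8-S4, and both belong to the sulfur atom. S4 departs with its two oxygens as `O=S=O`, bonded to no carbon. Among the carbons, C9-C7 rises to a double bond, C2-C8 rises to a double bond, and C7-C2 drops to a single bond.

What is new in the carbon product? The ring has opened to the chain `[CH2:8]=[C:2](C)/[CH:7]=[CH:9]/C`, with its two double bonds joined through C7-C2. C8 ends as a terminal methylene, and C9 bears its methyl group and one hydrogen on a double bond drawn trans.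

Gas phase, electronic energies, barriers from the reactant at its lowest located minimum; the geometries come from B3LYP-D3(BJ)/def2-SVP.

From B3LYP/def2-SVP to B3LYP-D3(BJ)/def2-SVP this step's barrier goes from 19.3 kcal/mol to 19.8 kcal/mol: by +0.5 kcal/mol.

Among the 477 steps of its class computed alike the median move is 0.0 kcal/mol; between -1.0 kcal/mol and +1.1 kcal/mol lie eight of ten: this step lies inside that span.

The class's median move, 0.0 kcal/mol, is small: what counts on a next step of this class computed alike is the allowance: the barrier at B3LYP/def2-SVP with the median added came within 1.1 kcal/mol of the barrier at B3LYP-D3(BJ)/def2-SVP in eight of ten or more of these steps.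

This step's own sum, 19.3 kcal/mol, misses its barrier at B3LYP-D3(BJ)/def2-SVP by 0.5 kcal/mol: within the allowance. On the same geometries the more reliable ωB97M-V/def2-TZVP gives this step a barrier of 33.1 kcal/mol.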